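Look at what sits on the reacting atoms in `CC(C)[C@H]1C[C@H:9]1[OH:4]>>CC(C)[C@H]1C[C:9]1=[O:4].[H][H]`. You find C9 carrying H9 and a hydroxyl group, O4-H4, and right beside C9 on the ring stands the carbon with the isopropyl group. A hydrogen-hydrogen bond forms, a carbon-hydrogen bond breaks, a hydrogen-oxygen bond breaks and a carbon-oxygen single bond becomes a double bond: this step and the other members of its class, steps that start from one molecule, taken from two public data sets and computed anew, share this pattern of bonds. Of a structure only the changing bonds, and which of them have an atom in common, decide on membership; 9 non-hydrogen atoms is the largest member's size.

What is the molecule at the start? You have a single neutral one, a cyclopropanol, `CC(C)[C@H]1C[C@H:9]1[OH:4]`, whose ring of three carbons holds C9, a methylene carbon and the carbon with the isopropyl group. As drawn, two of these ring carbons are stereocentres: C9 and the carbon with the isopropyl group. Which atoms take part in the step? Four of them do: C9, O4 and the two hydrogens, with H4 on O4 and H9 on C9. What has to change? C9-H9 breaks, O4-H4 breaks, H9-H4 forms as a new bond, and C9-O4 rises to a double bond. What do you get? You get two neutral molecules. One is the cyclopropanone `CC(C)[C@H]1C[C:9]1=[O:4]`, whose C9 now bears a double bond to O4 and has lost its hydrogen and its stereocentre. The other is molecular hydrogen, `[H][H]`, built from H4 and H9. And how do you draw the reacting atoms at the saddle point? C9, O4, H4 and H9 form a ring of four atoms there.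

In this class one molecule passes through the saddle point; level, geometries and harmonic frequencies: B3LYP-D3(BJ)/def2-SVP; an ideal gas, 298.15 K, 1 atm; barriers count from the minimum at the reactant end of the path. A Gibbs free energy of activation adds to the electronic barrier the changes in zero-point energy, thermal enthalpy and, times minus the temperature, entropy. In electronic energy the barrier is 93.5 kcal/mol, in free energy 87.1 kcal/mol: this step's correction comes to -6.4 kcal/mol. Taken alone the entropy term amounts to -0.1 kcal/mol; with one molecule, translation is kept and rotation nearly so, and what changes is vibration. Over 102 counted steps of the class: a median correction of -5.9 kcal/mol, -6.9 kcal/mol to -5.4 kcal/mol for four in five; this step's correction lies inside that range. With only the electronic barrier of a further step in hand: take off 5.9 kcal/mol, keep 1.0 kcal/mol as margin; at least four of five counted steps lay inside. Applied here the rule yields 87.6 kcal/mol, the calculation 87.1 kcal/mol; that leaves 0.5 kcal/mol, which is inside the margin.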